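Seeing `C[CH:8](C)[C:1](N)(N(N)N)[OH:4]>>C[CH2:8]C.NN(N)[C:1](N)=[O:4]`, the forecaster thought of a four-center fragmentation in one motion. Let us read the drawing before we follow that thought. C1 carries an amino group, a hydroxyl group, an isopropyl group through C8, and a nitrogen that itself bears two amino groups. The hydroxyl group is O4 with its hydrogen H4. In this step C8-C1 breaks, H4-O4 breaks, C8-H4 forms, and C1-O4 rises to a double bond. The reacting atoms C8, H4, O4 and C1 make a ring of four atoms at the transition state.

Now for the reasoning from the structures alone. The forecaster pictured H4 moving as a proton toward C8, and it reasoned that C8 would take on carbanion-like character as its bond to C1 stretched. The forecaster argued that a secondary carbon with two methyl groups should be a poor acceptor of that negative charge. It expected the four-membered cycle to force badly bent partial bonds as well. On the other side, the two nitrogen substituents on C1 should push electron density into the forming carbonyl, and that should ease the barrier somewhat. The forecaster concluded that a four-center hydrogen shift with carbon-carbon cleavage would remain costly all the same. For the geometry, the forecaster expected H4-O4 to be clearly stretched and C8-H4 to be still long. The forecaster judged that the transition state would be central.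

Let us now bring in the calculation, and we begin by fixing our conventions: barriers are counted from the minimum at the reactant end of the path; unless something else is named they are given in electronic energy, in the gas phase, at ωB97M-V/def2-TZVP//B3LYP-D3(BJ)/def2-SVP. The climb through the ring of four atoms comes out as a barrier of 55.6 kcal/mol in electronic energy above the minimum at the reactant end of the path at ωB97M-V/def2-TZVP//B3LYP-D3(BJ)/def2-SVP in the gas phase. The blind forecast of 60.0 kcal/mol for the barrier in electronic energy above the minimum at the reactant end of the path at ωB97M-V/def2-TZVP//B3LYP-D3(BJ)/def2-SVP in the gas phase was 4.4 kcal/mol too high. For the step as a whole we write down a reaction energy in electronic energy between the minima at the two ends of the path at ωB97M-V/def2-TZVP//B3LYP-D3(BJ)/def2-SVP in the gas phase that comes to -25.2 kcal/mol.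

We move on to the saddle point itself and take the departing hydrogen next. On the oxygen side, the calculation has an H4-O4 distance of 0.97 Å at the reactant end of the path and an H4-O4 distance of 1.05 Å at the transition state. The forecast of 1.25 Å for H4-O4 was 0.20 Å too long. On the carbon side of the same hydrogen, the computed path holds a C8-H4 distance of 1.10 Å at the product end of the path against a C8-H4 distance of 1.78 Å at the transition state. The forecast of 1.45 Å for C8-H4 was 0.33 Å too short. The third bond on our board goes from a C8-C1 distance of 1.57 Å at the reactant end of the path to a C8-C1 distance of 2.53 Å at the transition state.

Distances alone leave us asking how far each bond has come, so we add a second measure, and by bond order is meant the Wiberg bond order in the IAO basis, by charge the IAO charge, at B3LYP-D3(BJ)/def2-SVP. The optimised structure has a C8-C1 bond order of 0.19 at the transition state, a C8-H4 bond order of 0.18 and an H4-O4 bond order of 0.60. Beside these we write a C1-O4 bond order of 1.10. Counting progress on the board, C8-H4 has made 19% of its change in bond order, while H4-O4 has made 30% of its change in bond order. C8-C1 has made 79% of its change in bond order. C8-C1 is further along than C8-H4 at the transition state, and at the transition state, H4-O4 is less advanced than C8-C1. Following the whole path, along the path the bonds change in one stage, and along the path H4-O4 and C8-H4 change together. On average the three forming and breaking bonds stand at 43% of their change in bond order at the transition state, and the calculation gives a synchronicity of 0.58 at the transition state. The blind forecast that the transition state would be central holds: the transition state is central.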